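How high is the barrier for this ring to give up sulfur dioxide, and how long are the two carbon-sulfur bonds at the top of the path?

Let us begin with what the forecaster had in front of it and what it lacked. It could see the drawn structures, the list of bonds that change, the level and the medium. It could see no number of the calculation: no energy, no length, no bond order. So you and the forecaster start from the same drawing: `COc1ccccc1[C:2]1=[C:7](C(F)(F)F)[CH2:9][S:1](=O)(=O)[CH2:6]1>>COc1ccccc1[C:2]([C:7](C(F)(F)F)=[CH2:9])=[CH2:6].O=[S:1]=O`.

The step drawn here, read from left to right, is a cheletropic loss of sulfur dioxide from a 3-sulfolene to a diene.

Read the left side slowly. The reactant holds a five-membered ring of one sulfur and four carbons. S1 carries two oxygens and is bonded to the two methylene carbons, C6 and C9. Between those methylene carbons lie C2 and C7, joined by the ring double bond. C2 bears an aryl group, a benzene ring with a methoxy group beside the point of attachment, and C7 bears the trifluoromethyl group.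

Now read across to the right side. C9-S1 and C6-S1 break, and sulfur leaves with both its oxygens. C9-C7 and C2-C6 rise to double bonds, and C7-C2 drops to a single bond. The four carbons remain one chain, with the two substituents on its inner carbons.

From the structures alone the forecaster reasoned that the electron pair of the ring double bond would migrate outward as the two carbon-sulfur bonds lengthened. It judged that the two substituents would act on the barrier mainly through the developing diene. The forecaster expected the aryl group to conjugate with the new C2-C6 double bond. That conjugation should take a little off the barrier of a plain ring of this class. The forecaster argued that the two different substituents would break the symmetry, so the two carbon-sulfur bonds should stretch unequally. It expected C6-S1 beside the aryl-bearing carbon to end up the longer one. Both bonds should stretch well beyond their length in the reactant, and the forecaster guessed a length for each. The forecaster pictured the transition state lying in the middle of the path.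

With that in mind, turn to the calculation and take the carbon-sulfur bonds one at a time. The reactant ring has C9-S1 measuring 1.84 Å at the reactant end of the path and C6-S1 measuring 1.83 Å. Next go up to the saddle point of the path. The saddle point shows C9-S1 measuring 2.41 Å at the transition state. The forecast of 2.30 Å for C9-S1 came out 0.11 Å too short, which counts as a hit. The other bond appears as C6-S1 measuring 2.26 Å. The forecast of 2.45 Å for C6-S1 came out 0.19 Å too long. Set side by side, C6-S1 at the transition state, 2.26 Å, is shorter than C9-S1, 2.41 Å. The forecaster's guess that C6-S1 would be the longer one does not hold.

Lengths give distance alone, and for the rest we need a second measure. The charges are IAO charges and the bond orders are of Wiberg's kind, in the IAO basis, at B3LYP-D3(BJ)/def2-SVP. In those terms the breaking bonds stand at a bond order of 0.30 for C9-S1 at the transition state and a bond order of 0.37 for C6-S1. The carbon frame between them has a bond order of 1.42 for C9-C7, a bond order of 1.36 for C2-C6 and a bond order of 1.39 for C7-C2. The atoms of the breaking bonds can be followed through their charges as well. Sulfur has 1.93 e on S1 at the reactant end of the path and then 1.52 e on S1 at the transition state. The methylene carbon C9 has -0.45 e on C9 at the reactant end of the path and then -0.31 e on C9 at the transition state. Its partner C6 has -0.44 e on C6 at the reactant end of the path and then -0.32 e on C6 at the transition state.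

How far along the path does that put the saddle point? C9-S1 has made 60% of its change in bond order, and C6-S1 has made 52% of its change in bond order. On average the two breaking bonds stand at 56% of their change in bond order. The blind forecast that the transition state would be central holds: this is a central transition state.

Last comes the height of the climb, and energies need their convention stated. The level is ωB97M-V/def2-TZVP//B3LYP-D3(BJ)/def2-SVP in the gas phase and the energies are given in enthalpy, unless something else is named; a barrier is counted from the minimum at the reactant end of the path. The path has a single stage. The step as a whole carries a 12.0 kcal/mol reaction energy in enthalpy between the minima at the two ends of the path at ωB97M-V/def2-TZVP//B3LYP-D3(BJ)/def2-SVP in the gas phase. Now to your first question, the barrier itself. Keeping the structures of the saddle point and of the minima on both sides as B3LYP-D3(BJ)/def2-SVP gave them, the barrier in enthalpy above the minimum at the reactant end of the path in the gas phase is 19.1 kcal/mol at B3LYP-D3(BJ)/def2-SVP, 23.7 kcal/mol at B3LYP/6-31G(d), 25.8 kcal/mol at B3LYP-D3(BJ)/def2-TZVP, 27.4 kcal/mol at M06-2X/6-311+G(d,p) and 33.8 kcal/mol at ωB97M-V/def2-TZVP. The blind forecast of 31.0 kcal/mol for the barrier in enthalpy above the minimum at the reactant end of the path at ωB97M-V/def2-TZVP//B3LYP-D3(BJ)/def2-SVP in the gas phase came out 2.8 kcal/mol too low.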